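`C[BH-:8](C)[N+:3](C1OCCO1)=[C:7](C)C`

One group differs between these two reactions and nothing else does: the group on N3. In one member N3 bears a 1,3-dioxolan-2-yl ring, a five-membered ring whose attached carbon carries two oxygens. In the other member N3 bears a methoxymethyl chain, whose attached carbon carries one oxygen. The 1,3-dioxolan-2-yl member is drawn as `C[BH-:8](C)[N+:3](C1OCCO1)=[C:7](C)C>>C[B:8](C)[N:3](C1OCCO1)[CH:7](C)C`, and the methoxymethyl member starts from `COC[N+]([BH-](C)C)=C(C)C`.

Reading the drawing, H8 moves from B8 to C7. B8-H8 breaks, H8-C7 forms, and C7-N3 drops to a single bond. The reactant has a formal negative charge on B8 and a formal positive charge on N3, and the product has neither. The varied group touches neither end of the moving hydrogen directly. It stands on N3, the atom bonded to both C7 and B8, one atom away from each.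

A sceptic wants three things settled. Does a change at that position reach the barrier at all? If it does, does it show at C7, at B8, or at both? And does it show where the step ends?

Any energy needs its convention stated: barriers are counted from the reactant at its lowest located minimum; unless something else is named they are given in electronic energy, in the gas phase, at ωB97M-V/def2-TZVP//B3LYP-D3(BJ)/def2-SVP. In the calculation, going from the methoxymethyl member to the 1,3-dioxolan-2-yl member lowers the barrier in electronic energy above the reactant at its lowest located minimum at ωB97M-V/def2-TZVP//B3LYP-D3(BJ)/def2-SVP in the gas phase by 5.4 kcal/mol, from 23.8 kcal/mol to 18.4 kcal/mol.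

That leaves the saddle points themselves. What separates H8 from C7, the atom that receives it? Here H8-C7 at the transition state of the 1,3-dioxolan-2-yl member, 1.95 Å, is longer than that bond at the transition state of the methoxymethyl member, 1.91 Å. What about B8, the atom that lets H8 go? The two saddle points show H8-C7 at 1.95 Å and B8-H8 at 1.27 Å at the transition state of the 1,3-dioxolan-2-yl member, against H8-C7 at 1.91 Å and B8-H8 at 1.27 Å at the transition state of the methoxymethyl member.

Lengths describe the geometry, and the bonding needs a measure of its own: by bond order is meant the Wiberg bond order in the IAO basis, at B3LYP-D3(BJ)/def2-SVP. Has the group on N3 altered how far each of the two bonds has travelled? The calculation finds that the two members are about the same in the B8-H8 distance, the share of its change in bond order that H8-C7 has made and the share of its change in bond order that B8-H8 has made, all at the transition state.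

Where on the path do these saddle points stand? Computed for both, the transition state is early in both members.

Where does each step end? For the two products, the reaction energy in electronic energy between the reactant and the product, each at its lowest located minimum at ωB97M-V/def2-TZVP//B3LYP-D3(BJ)/def2-SVP in the gas phase for the 1,3-dioxolan-2-yl member, -35.6 kcal/mol, is lower than that for the methoxymethyl member, -32.1 kcal/mol.

One question remains: what do the two barriers come to at the level of the geometries? There, the barrier in electronic energy above the reactant at its lowest located minimum at B3LYP-D3(BJ)/def2-SVP in the gas phase for the 1,3-dioxolan-2-yl member, 18.9 kcal/mol, is lower than that for the methoxymethyl member, 23.9 kcal/mol.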